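`C1C[C@:3](C(=O)N(C)C1)(c1ccccc1)[N:1]1[CH2:4][CH2:7][CH2:5][CH2:2][CH2:6]1`

A phenyl ring and the carbonyl of a lactam flank C3, and that same carbon, quaternary and stereogenic, is bonded to N1 of a piperidine. The lactam ring also carries a methyl group on its own nitrogen, one bond beyond the carbonyl. Here is the whole thing: `C1C[C@:3](C(=O)N(C)C1)(c1ccccc1)[N:1]1[CH2:4][CH2:7][CH2:5][CH2:2][CH2:6]1`.

The motion is a piperidine ring passing out of its chair. Walking round it, the folding atoms run C6-C2-C5-C7-C4-N1, and a bond from C6 back to N1 shuts the ring. Every carbon of that ring is a methylene, and N1 holds the single substituent, C3, which carries the phenyl ring and the lactam with it. OrbMol v2 (a neural network potential) produced geometries and energies.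

The drawing settles the bonds and leaves the shape open, and my questions for it go like this. Does C3 start equatorial or axial on N1? Which ring shape comes at the start, and which at the end? Does the ring pucker much more at the top than in the chair? Does N1 change its pyramidal shape along the way? How much energy does the climb cost, and how far above the start does the new minimum lie? How much does it take to fall back?

The potential approximates ωB97M-V in def2-TZVPD. First the start and finish. In the chair, C3 on N1 is equatorial. The two minima are a chair and a twist-boat. Now the saddle point and its neighbours, ring first, then nitrogen. The ring's puckering amplitude reads 0.61 Å at the top, against 0.59 Å in the chair and 0.81 Å in the twist-boat. The angle sum at N1 is about 340° in the chair, 340° at the top and about 345° in the twist-boat.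

Then the energies, which I note down last. Counting starts at the starting minimum, in gas-phase electronic energy. The whole move costs a climb of 9.8 kcal/mol to the saddle point. The path was traced from one initial conformer. The second minimum sits 3.9 kcal/mol above the first. The twist-boat then faces a return barrier of 5.9 kcal/mol. I stop the walk here. This is the first leg of a ring inversion; the way on to the other chair was not computed.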